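I read `C[Si](C)(C)[C:3]1=[CH:6][CH2:9]O[CH2:1]1>>C[Si](C)(C)[c:3]1[cH:6][cH:9]o[cH:1]1.[H][H]` and list the bonds. H9-H1 forms. H9-C9 breaks. C1-H1 breaks. C9-C6 rises to a double bond. C3-C1 rises to a double bond. C6-C3 drops to a single bond.

I check the ring. It has five members: C3, C6, C9, the oxygen and C1. The trimethylsilyl group stands on C3. H9 is on C9 and H1 is on C1, and both of these carbons are bound to the oxygen. So the two hydrogens leave the two ring positions on either side of the oxygen, and they end up bonded to each other. As drawn, from left to right, this step is a loss of dihydrogen from a five-membered ring (a 1,4-elimination across the ring).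

The saddle point and the minima on both sides were optimised at B3LYP-D3(BJ)/def2-SVP. Every other level I use is a single point on those geometries. Now my questions. What does each other level do to the barrier? How high is the barrier at each level? How far apart do the two sides of the reaction lie?

Before any number, I fix my ground: the level is B3LYP-D3(BJ)/def2-SVP in the gas phase and the energies are given in electronic energy, unless something else is named; a barrier is counted from the reactant at its lowest located minimum.

I begin with the basis set and keep the rest of the name. Going from B3LYP-D3(BJ)/def2-SVP to B3LYP-D3(BJ)/6-31G(d)//B3LYP-D3(BJ)/def2-SVP, in electronic energy in the gas phase, raises the barrier, counted from the reactant at its lowest located minimum, by 3.4 kcal/mol. Same basis set, next name. Going from B3LYP-D3(BJ)/def2-SVP to B3LYP/6-31G(d)//B3LYP-D3(BJ)/def2-SVP, in electronic energy in the gas phase, raises the barrier, counted from the reactant at its lowest located minimum, by 4.6 kcal/mol. Same basis set again, another functional. Going from B3LYP-D3(BJ)/def2-SVP to M06-2X/6-31G(d)//B3LYP-D3(BJ)/def2-SVP, in electronic energy in the gas phase, raises the barrier, counted from the reactant at its lowest located minimum, by 5.0 kcal/mol. Last, another functional and another basis set in one move. Going from B3LYP-D3(BJ)/def2-SVP to ωB97M-V/def2-TZVP//B3LYP-D3(BJ)/def2-SVP, in electronic energy in the gas phase, raises the barrier, counted from the reactant at its lowest located minimum, by 2.8 kcal/mol.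

Those are differences. I still need the barriers themselves, in the same order, and I take the geometry's own level as my starting point. There the saddle point stands at a barrier of 50.2 kcal/mol in electronic energy above the reactant at its lowest located minimum at B3LYP-D3(BJ)/def2-SVP in the gas phase. With the new basis set in place, I write down a barrier of 53.6 kcal/mol in electronic energy above the reactant at its lowest located minimum at B3LYP-D3(BJ)/6-31G(d)//B3LYP-D3(BJ)/def2-SVP in the gas phase. The next name brings a barrier of 54.9 kcal/mol in electronic energy above the reactant at its lowest located minimum at B3LYP/6-31G(d)//B3LYP-D3(BJ)/def2-SVP in the gas phase. Then comes a barrier of 55.2 kcal/mol in electronic energy above the reactant at its lowest located minimum at M06-2X/6-31G(d)//B3LYP-D3(BJ)/def2-SVP in the gas phase. The last entry in my list is a barrier of 53.1 kcal/mol in electronic energy above the reactant at its lowest located minimum at ωB97M-V/def2-TZVP//B3LYP-D3(BJ)/def2-SVP in the gas phase.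

Now the right-hand side, which is `C[Si](C)(C)c1ccoc1` and `[H][H]`. I go through the same order once more. I start with a reaction energy of 11.8 kcal/mol in electronic energy between the separate, relaxed molecules of the two sides at B3LYP-D3(BJ)/def2-SVP in the gas phase. Next I note a reaction energy of 13.5 kcal/mol in electronic energy between the separate, relaxed molecules of the two sides at B3LYP-D3(BJ)/6-31G(d)//B3LYP-D3(BJ)/def2-SVP in the gas phase. The following entry is a reaction energy of 11.9 kcal/mol in electronic energy between the separate, relaxed molecules of the two sides at B3LYP/6-31G(d)//B3LYP-D3(BJ)/def2-SVP in the gas phase. Then I have a reaction energy of 14.2 kcal/mol in electronic energy between the separate, relaxed molecules of the two sides at M06-2X/6-31G(d)//B3LYP-D3(BJ)/def2-SVP in the gas phase. I close the list with a reaction energy of 13.1 kcal/mol in electronic energy between the separate, relaxed molecules of the two sides at ωB97M-V/def2-TZVP//B3LYP-D3(BJ)/def2-SVP in the gas phase.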